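How high is the barrier to turning the aryl ring in each of the molecules drawn here? The drawings are `[c:3]1([c:6]2c(cccc2)c(c(C)[n:1]1)N(CCC)CCC)-[c:4]1[cH:7]cc(c[c:5]1[CH2:2]C)OC`, compound P, and `[c:14]1(CC)[c:9]([cH:11]ccc1)-[n:10]1[n:15]c(C)c2C(=O)CC([CH2:12][c:8]21)(C)C`, compound Q. The step, each time, is the passage of two linked aromatic rings through a common plane. In both drawings the axis leaves a benzene ring with an ethyl group on one neighbouring carbon and a hydrogen on the other, and it enters a heteroaromatic ring flanked by a bare nitrogen and a ring-fusion carbon. OrbMol v2 (a neural network potential) yielded both geometries and energies. The drawings part at the axis itself: C3 is a carbon of the six-membered pyridine ring of an isoquinoline, whereas N10 is a nitrogen of a five-membered pyrazole ring, bonded to N15 and C8.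

Compound P comes first. Around C4-C3 of compound P, C7 bears a hydrogen, C5 bears a methylene carbon, N1 is bare and C6 belongs to a fused ring. The methylene carbon on C5 belongs to the ethyl group and carries H2, and the methyl group of the isoquinoline sits on the carbon beyond N1. As the ring of C4 turns, its ethyl side must go past either N1 or C6. At the saddle point C5 of compound P faces N1 and C7 faces C6. At the saddle point the twist of one ring against the other of compound P comes to 12°; it is about 65° at the start and about 65° at the end. Where C5 of compound P passes N1, H2···N1 closes to 2.24 Å in the transition structure.

Compound Q presents the same choice. Next to the axis of compound Q, C14 bears a methylene carbon, C11 bears a hydrogen, C8 belongs to a fused ring and N15 is bare. Here too the methylene carbon belongs to an ethyl group, H11 is the hydrogen on C11, and H12 sits on the methylene carbon that joins C8 within the fused six-membered ring. The ethyl side of the benzene ring goes past either N15 or C8. At the transition state C8 of compound Q faces C11 and N15 faces C14. The pattern of compound P recurs in this arrangement. The twist of one ring against the other of compound Q goes from about 60° at the start to 7° in the transition structure and to about 70° at the end. Where C8 of compound Q passes C11, the nearest approach is H12···H11 at 1.82 Å.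

Energies are gas-phase electronic energy, measured from the starting minimum. The computation yields a saddle point 16.2 kcal/mol above the start for compound P and a climb of 10.5 kcal/mol to the saddle point for compound Q. Each barrier comes from one starting conformer only. The end minus the start of compound P is 0.1 kcal/mol, too little to call one the lower; the end of compound Q lies at 0.7 kcal/mol against the start, which counts as level. A single way over the top was located per molecule, and more may exist. In each molecule that saddle point is the passage described above. The potential approximates ωB97M-V in def2-TZVPD. Both climbs are read on this common scale. Compound P has the higher barrier, 5.7 kcal/mol above that of compound Q. Beyond the axis, compound P carries a dipropylamino group on the carbon beside the methyl-bearing carbon of its isoquinoline and a methoxy group opposite C4 on the benzene ring, while compound Q carries a methyl group on the carbon beside N15, and a ketone and a carbon with paired methyl groups in its fused ring. The molecules differ in more than the groups next to the axis.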